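Let us put `C[C:9](O)([O:2][CH2:5][CH3:8])[NH2:6]` on the board and simply look at what hangs on what. C9 is the crowded centre of the drawing: it carries a methyl group, a hydroxyl group, the amino nitrogen N6 and the ether oxygen O2. N6 holds H6. On the other side of O2 sits the ethyl group, with the methylene carbon C5 bonded to O2 and the terminal methyl carbon C8 bonded to C5.

Now the products: `[H]/[N:6]=[C:9](/C)O`, `[O:2]=[CH2:5]` and `[CH4:8]`. We get three fragments out of one molecule, so we can read off which bonds have to change. C9-O2 breaks, and that releases the ethoxy part from the central carbon. C5-C8 breaks, and that splits the ethyl group into its two carbons. N6-H6 breaks and C8-H6 forms, and so the methyl carbon leaves as methane with the hydrogen that came from nitrogen. What stays behind closes its valences: C9-N6 rises to a double bond, and C5-O2 rises to a double bond. If we trace the atoms round, H6, N6, C9, O2, C5 and C8, we have the loop that the calculation finds at the saddle point, where the reacting atoms form a ring of six atoms.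

Three bonds break and one forms in the same step. How high is the barrier for that? And how does the number depend on the level at which we ask? Before any energy goes on the board we fix the convention: energies are given in electronic energy at B3LYP-D3(BJ)/def2-SVP in the gas phase, unless something else is named, and a barrier is counted from the minimum at the reactant end of the path.

The geometries come from this level, and on them we find a barrier of 68.5 kcal/mol in electronic energy above the minimum at the reactant end of the path at B3LYP-D3(BJ)/def2-SVP in the gas phase. The far end of the path lies at a 17.8 kcal/mol reaction energy in electronic energy between the minima at the two ends of the path at B3LYP-D3(BJ)/def2-SVP in the gas phase.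

We start the tour of the other levels with the same name minus its dispersion term. There the step has a barrier of 69.3 kcal/mol in electronic energy above the minimum at the reactant end of the path at B3LYP/def2-SVP//B3LYP-D3(BJ)/def2-SVP in the gas phase. Against the starting value, going from B3LYP-D3(BJ)/def2-SVP to B3LYP/def2-SVP//B3LYP-D3(BJ)/def2-SVP, in electronic energy in the gas phase, moves the barrier, counted from the minimum at the reactant end of the path, by 0.8 kcal/mol, which counts as about the same. The ends of the path are separated by a 15.1 kcal/mol reaction energy in electronic energy between the minima at the two ends of the path at B3LYP/def2-SVP//B3LYP-D3(BJ)/def2-SVP in the gas phase.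

Next we take the two levels that carry the other basis set. One of them yields a barrier of 77.5 kcal/mol in electronic energy above the minimum at the reactant end of the path at M06-2X/def2-TZVP//B3LYP-D3(BJ)/def2-SVP in the gas phase. In terms of the shift, going from B3LYP-D3(BJ)/def2-SVP to M06-2X/def2-TZVP//B3LYP-D3(BJ)/def2-SVP, in electronic energy in the gas phase, raises the barrier, counted from the minimum at the reactant end of the path, by 8.9 kcal/mol. For the products it returns a 21.8 kcal/mol reaction energy in electronic energy between the minima at the two ends of the path at M06-2X/def2-TZVP//B3LYP-D3(BJ)/def2-SVP in the gas phase.

The remaining level assigns the step a barrier of 76.0 kcal/mol in electronic energy above the minimum at the reactant end of the path at ωB97M-V/def2-TZVP//B3LYP-D3(BJ)/def2-SVP in the gas phase, along with a 19.6 kcal/mol reaction energy in electronic energy between the minima at the two ends of the path at ωB97M-V/def2-TZVP//B3LYP-D3(BJ)/def2-SVP in the gas phase. To close the round, going from B3LYP-D3(BJ)/def2-SVP to ωB97M-V/def2-TZVP//B3LYP-D3(BJ)/def2-SVP, in electronic energy in the gas phase, raises the barrier, counted from the minimum at the reactant end of the path, by 7.5 kcal/mol.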